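Bonds to make in `CC(=O)OC[C:9](=[O:8])[CH:3]=[C:4]=[O:6].[CH:5]#[CH:1]>>CC(=O)OC[c:9]1[o:8][cH:5][cH:1][c:4](=[O:6])[cH:3]1`: O8-C5 and C4-C1. Every link between atoms in the reactants is still there in the product as drawn, so there is nothing to break outright, and everything else that changes is bond order. The step drawn here, read from left to right, is a [4+2] cycloaddition of an alpha-oxoketene with an alkyne to a 4H-pyran-4-one. The oxoketene `CC(=O)OC[C:9](=[O:8])[CH:3]=[C:4]=[O:6]` is a short chain: an acetate ester oxygen on a methylene, that methylene on C9, C9 carrying the ketone oxygen O8 and joined to C3, C3 carrying one hydrogen and double-bonded to C4, and C4 double-bonded to O6. The other molecule, `[CH:5]#[CH:1]`, is acetylene: C5 and C1 joined by a triple bond, each with one hydrogen. The alkyne brings no substituent, and the one substituent on the stretch from O8 to C4 is the acetoxymethyl group on C9. O8 takes C5 and C4 takes C1, the two ends of that stretch meeting the two ends of the alkyne. Within the stretch the drawn double bonds shift: O8-C9 drops to a single bond, C9-C3 rises to a double bond, C3-C4 drops to a single bond. C5-C1 goes from triple to double. New in `CC(=O)OC[c:9]1[cH:3][c:4](=[O:6])[cH:1][cH:5][o:8]1`: a six-membered ring of O8, C5, C1, C4, C3 and C9, with O8 now a ring oxygen between C9 and C5, O6 a ketone oxygen on C4, and one hydrogen each on C5, C1 and C3. The acetate part, its carbonyl and methyl included, lies outside the bonds that change. Electronic energies in the gas phase, barriers from the separated molecules; both levels on geometries from B3LYP-D3(BJ)/def2-SVP. The barrier of this step: 20.0 kcal/mol at B3LYP/def2-SVP; 15.9 kcal/mol at B3LYP-D3(BJ)/def2-SVP; the move, -4.1 kcal/mol. Its class, 127 steps computed alike, has a median of -6.0 kcal/mol for that change, with eight of ten from -6.9 kcal/mol to -5.2 kcal/mol: this step lies over the upper end of that span. What to allow for on a next step of this class computed alike: 0.9 kcal/mol around the barrier at B3LYP/def2-SVP with the class's median added, as in eight of ten or more of these steps. For this step the sum is 14.0 kcal/mol and the barrier at B3LYP-D3(BJ)/def2-SVP 15.9 kcal/mol: 1.9 kcal/mol apart, outside the allowance; taken as it is, the barrier at B3LYP/def2-SVP misses that at B3LYP-D3(BJ)/def2-SVP by 4.1 kcal/mol; this step is one of the 127 steps counted.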